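Both reactions start from the same molecule, `C[C:3](=[O:8])[CH:10]=[C:6]=[O:2]`, in which C3 bears a methyl group and the oxygen O8 and is joined through C10 to the ketene carbon C6, which carries O2. The carbonyl partner is `[CH2:4]=[O:7]` in the hydrogen member and `CC(C)(C)[CH:4]=[O:7]` in the tert-butyl member; its carbon is C4 and its oxygen O7. For the hydrogen member the reaction is `C[C:3](=[O:8])[CH:10]=[C:6]=[O:2].[CH2:4]=[O:7]>>C[C:3]1=[CH:10][C:6](=[O:2])[O:7][CH2:4][O:8]1`. The bonds O8-C4 and C6-O7 form. The product `C[C:3]1=[CH:10][C:6](=[O:2])[O:7][CH2:4][O:8]1` contains a six-membered ring, and the tert-butyl member gives `C[C:3]1=[CH:10][C:6](=[O:2])[O:7][C@H:4](C(C)(C)C)[O:8]1`. The one change stands directly on a reacting atom: hydrogen or tert-butyl on C4, which gains a bond to O8.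

From the structures one would expect two influences of this group to pull against each other. The forecaster reasoned that tert-butyl should feed electron density into C4 and offer electronic help. It also expected the group to press toward O8 and the methyl group on C3 as the ring closes. The forecaster judged that formaldehyde should be the best dienophile of its class. The forecaster concluded that the burden at C4 should outweigh the electronic help. It expected the hydrogen member to have the lower barrier, and it guessed a figure for the gap between the two.

The level is ωB97M-V/def2-TZVP//B3LYP-D3(BJ)/def2-SVP in the gas phase and the energies are given in electronic energy, unless something else is named; a barrier is counted from the separated molecules. The blind forecast that the hydrogen member would have the lower barrier holds: the barrier in electronic energy above the separated molecules at ωB97M-V/def2-TZVP//B3LYP-D3(BJ)/def2-SVP in the gas phase for the tert-butyl member, 4.4 kcal/mol, is higher than that for the hydrogen member, 2.7 kcal/mol. On the size of the gap, the blind forecast of 3.0 kcal/mol for the gap by which the hydrogen member would lie below the other, both barriers taken in electronic energy above the separated molecules at ωB97M-V/def2-TZVP//B3LYP-D3(BJ)/def2-SVP in the gas phase, came out 1.3 kcal/mol too large, which counts as a hit. The barrier in electronic energy above the separated molecules at ωB97M-V/def2-TZVP//B3LYP-D3(BJ)/def2-SVP in the gas phase of the tert-butyl member lies 1.7 kcal/mol above that of the hydrogen member.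

Each transition state can now be read bond by bond, and the charges are IAO charges and the bond orders are of Wiberg's kind, in the IAO basis, at B3LYP-D3(BJ)/def2-SVP. The group stands on C4. The bond to ask about next is O8-C4, with C6-O7 beside it. O8-C4 and C6-O7 are about equally far along at the transition state of the hydrogen member, and at the transition state of the tert-butyl member, C6-O7 and O8-C4 are about equally far along. Across the two forming bonds, the mean share of their change in bond order that the two forming bonds have made at the transition state of the hydrogen member, 15%, is smaller than that at the transition state of the tert-butyl member, 24%. As a measure of how evenly they change, the synchronicity at the transition state of the tert-butyl member, 0.92, is smaller than that at the transition state of the hydrogen member, 1.00. Along the path, the transition state is early in both members.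

At C4 itself, the charge on C4 at the transition state of the tert-butyl member, 0.30 e, is more positive than that at the transition state of the hydrogen member, 0.17 e. At C6, the other carbon that receives a new bond, the charge on C6 at the transition state of the hydrogen member, 0.49 e, and that at the transition state of the tert-butyl member, 0.50 e, are about the same. The oxygens of the new bonds come next: O8 carries a charge of -0.42 e on O8 at the transition state of the hydrogen member, and O7 carries a charge of -0.40 e on O7. The same two atoms show a charge of -0.44 e on O8 at the transition state of the tert-butyl member and a charge of -0.42 e on O7.

Where the step ends, the reaction energy in electronic energy between the separate, relaxed molecules of the two sides at ωB97M-V/def2-TZVP//B3LYP-D3(BJ)/def2-SVP in the gas phase for the hydrogen member, -35.5 kcal/mol, is lower than that for the tert-butyl member, -33.7 kcal/mol. A final look goes to the level used for the geometries, where the barrier in electronic energy above the separated molecules at B3LYP-D3(BJ)/def2-SVP in the gas phase for the hydrogen member, -2.5 kcal/mol, and that for the tert-butyl member, -1.6 kcal/mol, are about the same.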